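Question: what happens along the path when `C[C:8]1=[C:3]([Si](C)(C)C)[C:5](=O)[C:7](=[O:6])[N:2]1C` loses carbon monoxide, where does the transition state lie, and how high is the barrier?

The five-membered ring holds C3, C8, N2, C7 and C5. C3 bears the trimethylsilyl group and C8 bears a methyl group, and these two carbons are joined by the ring's double bond. N2 carries a second methyl group and is bonded to C8 and C7. C7 is a carbonyl carbon with O6 as its oxygen. Its other ring neighbour, C5, is a second carbonyl carbon and is bonded to C3. So C7 sits between N2 and C5. The products are the ketene `C/[N:2]=[C:8](\C)[C:3](=[C:5]=O)[Si](C)(C)C` and carbon monoxide, `[C-:7]#[O+:6]`. Two bonds break, N2-C7 and C7-C5, and no new bond forms between separate atoms. C7 leaves with O6, and C7-O6 ends as the triple bond of carbon monoxide. In the open chain, N2-C8 rises to a double bond, C5-C3 rises to a double bond and C3-C8 drops to a single bond.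

From these structures one would expect the two breaking bonds to behave unequally. The forecaster reasoned that C7-C5 would be the weak point of the ring because it links two carbonyl carbons. It thought that the lone pair of N2 would keep feeding N2-C7 until the departing carbon monoxide was loosely held. The forecaster concluded that C7-C5 would lengthen first and N2-C7 later, in a path of two stages. The forecaster expected the electronic energy to rise toward the products because a stable ring with two conjugated carbonyl groups would give a ketene and a small free molecule. It reasoned that the transition state should therefore lie past the midpoint with the ring largely opened. The forecaster argued that extrusions from rigid five-membered diones would need heating, and it expected silyl and imine conjugation to moderate the barrier.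

Now the path itself. Barriers are counted from the minimum at the reactant end of the path; unless something else is named they are given in electronic energy, in the gas phase, at B3LYP-D3(BJ)/def2-SVP. The bond orders are of Wiberg's kind, in the IAO basis and the charges are IAO charges.

The place to look is the pair of bonds that meet at C7. At 3% of the stretch of the path in which the bonds change the electronic energy at B3LYP-D3(BJ)/def2-SVP in the gas phase is 8.9 kcal/mol above the minimum at the reactant end of the path, with N2-C7 at 1.41 Å (bond order 1.09), C7-C5 at 1.74 Å (0.77).

Do the two breaking bonds change together or one after the other? C7-C5 reaches half of its change at 39% of the stretch of the path in which the bonds change; N2-C7 reaches half of its change at 42% of that stretch. The blind forecast that C7-C5 would change before N2-C7 along the path stays open: the calculation does not settle it.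

Where, then, is the saddle point? The transition state comes at 55% of the stretch of the path in which the bonds change. The blind forecast that the transition state would be late holds: judged by how far the bond changes have come, the transition state is late.

How high is it? The climb to the saddle point comes out as a barrier of 46.2 kcal/mol in electronic energy above the minimum at the reactant end of the path at B3LYP-D3(BJ)/def2-SVP in the gas phase. A separate calculation on the same geometry gives a barrier of 44.0 kcal/mol in electronic energy above the minimum at the reactant end of the path at ωB97M-V/def2-TZVP//B3LYP-D3(BJ)/def2-SVP in the gas phase. The blind forecast of 32.0 kcal/mol for the barrier in electronic energy above the minimum at the reactant end of the path at B3LYP-D3(BJ)/def2-SVP in the gas phase was 14.2 kcal/mol too low.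

Past the saddle point, the pair of bonds at C7 is the thing to watch once more. At 74% of the stretch of the path in which the bonds change the electronic energy at B3LYP-D3(BJ)/def2-SVP in the gas phase is 44.2 kcal/mol above the minimum at the reactant end of the path, with N2-C7 at 2.23 Å (bond order 0.23), C7-C5 at 2.55 Å (0.08).

That leaves the shape of the whole route: the blind forecast that the path would run in two stages does not hold: the path runs in one stage.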